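`CO[C:4]1=[CH:3][C@@H:9]([SiH3:6])[CH:8]=[CH:2]1`

The bonds to be made and broken, Si6-C8 and Si6-C9, stand in the reaction `CO[C:4]1=[CH:3][C@@H:9]([SiH3:6])[CH:8]=[CH:2]1>>CO[C:4]1=[CH:2][C@H:8]([SiH3:6])[CH:9]=[CH:3]1`. As drawn, from left to right, this step is a [1,5]-sigmatropic shift of a silyl group around a cyclopentadiene ring.

The reactant, `CO[C:4]1=[CH:3][C@@H:9]([SiH3:6])[CH:8]=[CH:2]1`, is a five-membered carbon ring with two double bonds, C4-C3 and C8-C2. Its one saturated ring carbon is C9, which carries a hydrogen and the silyl group. Silicon carries three hydrogens and is bonded to the ring through C9 alone. Walking round the ring from C9, one passes C3, C4, C2 and C8, and then returns to C9. C3, C2 and C8 each carry one hydrogen, and C4 carries the methoxy group through its oxygen.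

The product, `CO[C:4]1=[CH:2][C@H:8]([SiH3:6])[CH:9]=[CH:3]1`, has the same five ring atoms, and its saturated ring carbon is C8, which now carries a hydrogen and the silyl group. C9 keeps its hydrogen and becomes an alkene carbon. Its double bonds are C9-C3 and C2-C4. Read without labels, the two structures have the same connectivity, and they differ in the configuration drawn at the saturated carbon.

One bond forms and one breaks. Si6-C8 forms and Si6-C9 breaks, and the silyl group passes between C9 and C8, which are neighbours in the ring. The double bonds shift with it. C9-C3 rises to a double bond, and C2-C4 rises to a double bond. C8-C2 drops to a single bond, and C4-C3 drops to a single bond.

All five ring atoms are thus involved in the change. The two carbons that bond to silicon bear only hydrogen besides the silyl group. C3 and C2, each next to one of those carbons, bear hydrogen as well. The methoxy group stands on C4, the ring atom joined to both C3 and C2, and so one ring atom separates it from C9 on one side and from C8 on the other. C4 takes part in two of the bonds that change order, C4-C3 and C2-C4.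

Energies are electronic, at B3LYP-D3(BJ)/def2-SVP in the gas phase, counted from the minimum at the reactant end of the path; how far a bond has come means the share made of its change in Wiberg bond order between the path's two ends. The step has a barrier of 13.7 kcal/mol and a reaction energy of -2.9 kcal/mol. At the saddle point Si6-C8 measures 2.17 Å (bond order 0.43) and Si6-C9 measures 2.15 Å (bond order 0.44). At the saddle point the two forming and breaking bonds have come 48% of their way on the mean; its class, 152 steps computed alike, has a median of 51%, with eight of ten from 49% to 54%: this step lies at the lower edge of that span, within a point of its end. Of these steps the half with a reaction energy of +1.4 kcal/mol or under has its saddle points at a median of 50%, the other half at 52%: in this class the bonds have come less far at the saddle points of the steps with the lower reaction energies; this step is of the half with the lower reaction energies. Three classes, computed alike and ordered by their median reaction energies, each with that median and, behind it, the median of how far the bonds have come at its saddle points: a 1,3-dipolar cycloaddition of an azomethine ylide to an alkyne, 123 steps: -67.2 kcal/mol, 21%; a [2+2] cycloaddition of a ketene with an alkene to a cyclobutanone, 53 steps: -28.4 kcal/mol, 41%; this step's class, 152 steps: +1.4 kcal/mol, 51%. Eight of ten or more of the steps of this step's class keep within 3 points of its median; allow for as much on a next step of the class; less far the lower that next step's reaction energy.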